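`[CH:4]#[N+:3][CH2-:8].C1CC([CH:5]=[CH2:6])C1`

Both reactions start from the same partner, `[CH:4]#[N+:3][CH2-:8]`, whose two ends C4 and C8 flank N3, and each brings a terminal alkene with one group on its inner carbon C5. That carbon gains a bond in the reaction, so the varied group stands directly on a reacting atom. The outer alkene carbon C6 bears only hydrogens in both alkenes. In the cyclobutyl member, drawn as `[CH:4]#[N+:3][CH2-:8].C1CC([CH:5]=[CH2:6])C1>>C1CC([C@H:5]2[CH:4]=[N:3][CH2:8][CH2:6]2)C1`, the group on the alkene is a saturated carbon ring, joined through a ring carbon that bears one hydrogen. In the cyanomethyl member, drawn as `[CH:4]#[N+:3][CH2-:8].N#CC[CH:5]=[CH2:6]>>N#CC[C@H:5]1[CH:4]=[N:3][CH2:8][CH2:6]1`, it is a methylene carrying a cyano group, which places a saturated carbon between the cyano group and the double bond. Bonds C4-C5 and C8-C6 form in each case, N3-C4 drops from a triple to a double bond, and C5-C6 drops to a single bond. From these structures the forecaster reasoned that the filled orbital of the dipole would donate into the empty orbital of the alkene. Anything that lowered this empty orbital should then speed the reaction. Anything that raised it or hindered C5 should slow the reaction. The forecaster expected the cyano group to act by an inductive pull through the saturated carbon alone, and that pull should lower the empty orbital. The slender chain should also leave C5 open to the incoming C4 end. The forecaster argued that the alkyl group of the cyclobutyl member would act as a weak donor and raise the empty orbital. Its branched ring carbon should also stand in the way of C4 at the reacting atom. The forecaster concluded that both effects would give the cyanomethyl alkene the lower barrier. The forecaster guessed a single value for the gap between the two barriers. The setting, unless another is named: electronic energy, ωB97M-V/def2-TZVP//B3LYP-D3(BJ)/def2-SVP, the gas phase, with a barrier measured from the separated molecules. For the direction of the effect, the blind forecast that the cyanomethyl member would have the lower barrier holds: the barrier in electronic energy above the separated molecules at ωB97M-V/def2-TZVP//B3LYP-D3(BJ)/def2-SVP in the gas phase for the cyclobutyl member, 7.0 kcal/mol, is higher than that for the cyanomethyl member, 5.0 kcal/mol. The blind forecast of 1.5 kcal/mol for the gap by which the cyanomethyl member would lie below the other, both barriers taken in electronic energy above the separated molecules at ωB97M-V/def2-TZVP//B3LYP-D3(BJ)/def2-SVP in the gas phase, came out 0.5 kcal/mol too small, which counts as a hit. The barrier in electronic energy above the separated molecules at ωB97M-V/def2-TZVP//B3LYP-D3(BJ)/def2-SVP in the gas phase of the cyclobutyl member lies 2.0 kcal/mol above that of the cyanomethyl member. The transition states come next. Bond orders are Wiberg bond orders in the IAO basis, at B3LYP-D3(BJ)/def2-SVP. The bond to ask about next is C4-C5, which ends on the carbon that bears the group, and then C8-C6 at the outer alkene carbon. At the transition state of the cyclobutyl member, C8-C6 and C4-C5 are about equally far along. C8-C6 and C4-C5 are about equally far along at the transition state of the cyanomethyl member. The transition state is early in both members. For the progress of the bonds, the two members are about the same in the mean share of their change in bond order that the two forming bonds have made, the share of its change in bond order that C4-C5 has made, the share of its change in bond order that C8-C6 has made and the synchronicity, all at the transition state. At the end of the step, the reaction energy in electronic energy between the separate, relaxed molecules of the two sides at ωB97M-V/def2-TZVP//B3LYP-D3(BJ)/def2-SVP in the gas phase for the cyanomethyl member, -76.2 kcal/mol, and that for the cyclobutyl member, -76.3 kcal/mol, are about the same. The method behind the geometries supplies one further comparison of the two barriers. The barrier in electronic energy above the separated molecules at B3LYP-D3(BJ)/def2-SVP in the gas phase for the cyclobutyl member, 4.5 kcal/mol, is higher than that for the cyanomethyl member, 2.4 kcal/mol.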